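The forecaster saw only the drawn structures, the bonds that change, and the level and medium; it saw no geometry of the saddle point and no energy. The step is `C=[C:6]1C[C:3]12[O:1][CH:7]2C(C)=O>>C=[C:6]1C[C-:3]=[O+:1][CH:7]1C(C)=O`. In the reactant `C=[C:6]1C[C:3]12[O:1][CH:7]2C(C)=O` the carbon C3 belongs to two three-membered rings at once: one holds C6, which bears the exocyclic methylene group, and the other holds O1 and C7, which bears the acetyl group. In the product `C=[C:6]1C[C-:3]=[O+:1][CH:7]1C(C)=O` there is one five-membered ring, drawn with a negative formal charge on C3 and a positive one on O1. Between the two drawings C3-C6 breaks, C3-C7 breaks, and C7-C6 forms. The three reacting carbons make up a ring of three atoms at the transition state.

The forecaster reasoned that trading two small rings for one five-membered ring would push the step forward. It reasoned also that a product with separated charges and a formally divalent carbon would be costly in the gas phase. The forecaster concluded that the product should lie above the reactant, and that the transition state should therefore be late. The forecaster mistakenly thought that the methylene group would make C6 an allylic centre able to accept C7, though C6 is part of the double bond and so is vinylic. It thought that the acetyl group would steady C7 while its partner changes. The forecaster judged that none of these aids would make the shift easy, and that the barrier should reflect the cleavage of two ring bonds. On the geometry it expected C3-C7 to be largely broken, and it expected C7-C6 to stand at the same distance.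

Now the saddle point as the calculation has it. The geometry shows 2.09 Å for C7-C6 and 1.66 Å for C3-C7 and 2.03 Å for C3-C6 at the transition state. For the electronic picture, bond orders are Wiberg bond orders in the IAO basis and charges are IAO charges, at B3LYP-D3(BJ)/def2-SVP on the data set's geometries. The calculation gives a bond order of 0.33 for C7-C6 at the transition state, a bond order of 0.63 for C3-C7 and a bond order of 0.33 for C3-C6. On how far each bond has come: C7-C6 has made 33% of its change in bond order, and C3-C7 has made 35% of its change in bond order. For the other breaking bond, C3-C6 has made 68% of its change in bond order. Across all of them, on average the three forming and breaking bonds stand at 45% of their change in bond order. The bond to oxygen is described by a bond order of 1.03 for C3-O1. The charges on the three carbons come out as C3 with a charge of -0.04 e, C7 with a charge of 0.01 e and C6 with a charge of 0.11 e.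

The question of height remains. On the convention of the energies: what follows is electronic energy at B3LYP-D3/TZVP in the gas phase wherever nothing else is named, with each barrier counted from the reactant as the data set optimised it on its own. The RGD1 data set reports no path followed from this saddle point at a DFT level; it assigned the saddle point to this reaction with a trained classifier; the energies, at B3LYP-D3/TZVP, are the set's own, and the bond orders and charges are ours, at B3LYP-D3(BJ)/def2-SVP on the set's geometries. The calculation gives a 65.4 kcal/mol barrier in electronic energy at B3LYP-D3/TZVP in the gas phase (above the reactant as the data set optimised it on its own). Between the two sides it gives a -5.7 kcal/mol reaction energy in electronic energy at B3LYP-D3/TZVP in the gas phase (between the molecules of the two sides, each as the data set optimised it on its own). At this level the calculation thus goes against the forecast that the product would lie above the reactant. For the back reaction it gives a reverse barrier of 71.1 kcal/mol in electronic energy at B3LYP-D3/TZVP in the gas phase (above the product as the data set optimised it on its own).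

The verdicts can then be taken item by item. On the forming bond: the blind forecast of 2.05 Å for C7-C6 at the transition state was 0.04 Å too short, which counts as a hit. On the bond between C3 and C7: the forecast of 2.05 Å for C3-C7 was 0.39 Å too long. On the position of the transition state: the blind forecast that the transition state would be late does not hold: the transition state is central. On the barrier: the blind forecast of 38.0 kcal/mol for the barrier in electronic energy at B3LYP-D3/TZVP in the gas phase (above the reactant as the data set optimised it on its own) was 27.4 kcal/mol too low.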